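The forecaster could see the structures, the bonds that change, the level and the medium. It could not see a single number from the calculation. I start where it started, with the drawing.

The step as drawn is `O=c1o[c:8](C(F)(F)F)[cH:3][cH:1][cH:6]1.CS[C:2]#[CH:5]>>CS[C:2]1=[CH:5][C@@:8]2(C(F)(F)F)OC(=O)[C@@H:6]1[CH:1]=[CH:3]2`.

The step drawn here, read from left to right, is a Diels-Alder reaction of a 2-pyrone with an alkyne.

Partner A is `O=c1[cH:6][cH:1][cH:3][c:8](C(F)(F)F)o1`, which bears C1, C3, C6 and C8, and partner B is `[CH:5]#[C:2]SC`, which bears C2 and C5.

I read the atoms off one by one. C8 carries the trifluoromethyl group and sits next to the ring oxygen. C6 carries a hydrogen and is bonded to the carbonyl carbon. C3 and C1 lie between them. C2 carries the methylthio group. C5 is the terminal carbon of the triple bond. Two bonds must form: C6-C2 and C8-C5. In the product, C1-C3 rises to a double bond, while C6-C1 and C3-C8 drop to single bonds and C2-C5 drops from a triple to a double bond. That settles the drawing. I commit to it.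

Now the forecaster's reasoning, in order. The forecaster reasoned that the trifluoromethyl group and the carbonyl would both withdraw density from the diene. It judged that C8 would be the more electrophilic end. It reasoned that the methylthio group would donate into the triple bond and make C5 the nucleophilic end. C5 should then attack C8 first. The C8-C5 distance should therefore be the tighter one at the saddle point, and C6-C2 should stay stretched.

Then the height of the climb. The forecaster thought that alkynes would be sluggish partners. It reasoned that the pyrone would have to give up its delocalization. A sulfur-bearing alkyne meeting a doubly withdrawing diene should lower that cost. The forecaster weighed these two pulls against each other and guessed a barrier from them.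

Last came the look of the transition state. The forecaster reasoned that one partly formed bond and one long bond in a strongly exothermic step would make the transition state central.

That is the whole forecast. Now the calculation, one item at a time. I take the distances at the saddle point before anything else.

At the sulfur-bearing carbon the optimised structure has C6-C2 measuring 2.98 Å at the transition state. The forecast of 2.65 Å for C6-C2 was 0.33 Å too short.

At the other end of the alkyne I find C8-C5 measuring 1.89 Å. The forecast of 2.15 Å for C8-C5 was 0.26 Å too long.

Next question: what does the transition state look like? I need a yardstick for that. Bond orders are Wiberg bond orders in the IAO basis and charges are IAO charges, at B3LYP-D3(BJ)/def2-SVP. The bond order of C8-C5 at the transition state, 0.50, is larger than that of C6-C2, 0.13. C6-C2 has made 13% of its change in bond order at the transition state, and C8-C5 has made 51% of its change in bond order. On average the two forming bonds stand at 32% of their change in bond order. The blind forecast that the transition state would be central does not hold: the transition state is early.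

One question is left: how high is the climb? The level is ωB97X-D/def2-TZVP//B3LYP-D3(BJ)/def2-SVP in the gas phase and the energies are given in electronic energy, unless something else is named; a barrier is counted from the separated molecules. The step as a whole carries a -41.1 kcal/mol reaction energy in electronic energy between the separate, relaxed molecules of the two sides at ωB97X-D/def2-TZVP//B3LYP-D3(BJ)/def2-SVP in the gas phase. Now the saddle point itself. The barrier in electronic energy above the separated molecules in the gas phase, always with the saddle point and the minima on both sides as optimised at B3LYP-D3(BJ)/def2-SVP, comes to 14.4 kcal/mol at B3LYP-D3(BJ)/def2-SVP, 19.5 kcal/mol at M06-2X/6-311+G(d,p), 12.2 kcal/mol at PBE0-D3(BJ)/def2-SVP, 21.9 kcal/mol at ωB97M-V/def2-TZVP and 23.2 kcal/mol at ωB97X-D/def2-TZVP. The blind forecast of 22.0 kcal/mol for the barrier in electronic energy above the separated molecules at ωB97X-D/def2-TZVP//B3LYP-D3(BJ)/def2-SVP in the gas phase was 1.2 kcal/mol too low, which counts as a hit.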